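Start with what the forecaster could see, and what it could not. It had the structures, the bonds that change, the level and the medium; it had no number of the calculation. You sit in the same seat now. Here is the step as drawn: `C[C:5](C)=[S+:1][O-:9].C[C:8]#[C:3]c1ccco1>>C[C:5]1(C)[S:1][O:9][C:3](c2ccco2)=[C:8]1C`. The step drawn here, read from left to right, is a 1,3-dipolar cycloaddition of a sulfine (a thiocarbonyl oxide) to an alkyne. Partner A is `C[C:5](C)=[S+:1][O-:9]`, which bears S1, C5 and O9, and partner B is `C[C:8]#[C:3]c1ccco1`, which bears C3 and C8.

What can you read off? In partner A, C5 carries two methyl groups and is double-bonded to S1, which bears a formal positive charge, and S1 holds O9, which bears a formal negative charge. In partner B, a triple bond joins C8, with its methyl group, to C3, with its furyl group. Two bonds form, C5-C8 and O9-C3, and a five-membered ring closes through C5, S1, O9, C3 and C8. C5-S1 drops to a single bond, and the triple bond between C3 and C8 ends up double.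

What would somebody reason from that? The forecaster argued that sulfines would be sluggish dipoles, and that alkynes would be poorer partners than alkenes because their distortion would cost more. It reasoned that bending the alkyne and distorting the sulfine would have to be paid for before the new bonds paid it back. And the two distances? The forecaster thought that C5 would be the nucleophilic end of the dipole, probably a mistake, since in a sulfine that end is usually the oxygen. It reasoned that the furyl group could stabilise positive charge building on C3 once C5 attacked C8, which was mistaken on its own premise: attack by a nucleophile would build negative charge on C3. It expected C5-C8 to be clearly the shorter forming bond, with O9-C3 remaining longer. The forecaster reasoned that a strongly exothermic step with partly formed bonds at moderate distances would have a central transition state.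

Now the calculation. What does the saddle point look like? The path has a single stage, and the structure has a single imaginary frequency of 398i cm-1. How long is the new carbon-carbon contact? The optimised structure has C5-C8 at 2.21 Å at the transition state. The forecast of 2.25 Å for C5-C8 was 0.04 Å too long, which counts as a hit. And on the oxygen side? The computed structure has O9-C3 at 2.20 Å. The forecast of 2.40 Å for O9-C3 was 0.20 Å too long.

What does it cost to reach this point? Barriers are counted from the separated molecules; unless something else is named they are given in electronic energy, in the gas phase, at ωB97M-V/def2-TZVP//B3LYP-D3(BJ)/def2-SVP. Take the split into distortion and interaction first: the 15.5 kcal/mol of electronic energy to distort partner A, the 14.1 kcal/mol of electronic energy to distort partner B and the electronic interaction energy of -14.9 kcal/mol between them add up to the barrier of 14.7 kcal/mol in electronic energy above the separated molecules at B3LYP-D3(BJ)/def2-SVP in the gas phase. Which pair of frontier orbitals sits closer? The gap from the HOMO of partner B to the LUMO of partner A at B3LYP-D3(BJ)/def2-SVP, 4.1 eV, is smaller than the gap from the HOMO of partner A to the LUMO of partner B at B3LYP-D3(BJ)/def2-SVP, 5.8 eV. How high is the barrier across the levels? Keeping the structures of the saddle point and of the minima on both sides as B3LYP-D3(BJ)/def2-SVP gave them, the barrier in electronic energy above the separated molecules in the gas phase is 14.7 kcal/mol at B3LYP-D3(BJ)/def2-SVP, 14.8 kcal/mol at PBE0-D3(BJ)/def2-SVP, 20.4 kcal/mol at ωB97X-D/def2-SVP, 28.4 kcal/mol at ωB97X-D/def2-TZVP and 25.1 kcal/mol at ωB97M-V/def2-TZVP. The blind forecast of 22.0 kcal/mol for the barrier in electronic energy above the separated molecules at ωB97M-V/def2-TZVP//B3LYP-D3(BJ)/def2-SVP in the gas phase was 3.1 kcal/mol too low.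

How far have the bonds come at the saddle point? By bond order is meant the Wiberg bond order in the IAO basis, by charge the IAO charge, at B3LYP-D3(BJ)/def2-SVP. The structure shows C5-C8 with a bond order of 0.35 at the transition state and O9-C3 with a bond order of 0.27. The two bonds of the old multiple links stand at C5-S1 with a bond order of 1.27 and C8-C3 with a bond order of 2.30. C5-C8 has made 36% of its change in bond order, and O9-C3 has made 26% of its change in bond order. The two forming bonds have made 31% of their change in bond order on average. The blind forecast that the transition state would be central does not hold: the transition state is early.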